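Read from the drawing, the alkyne `COC(=O)CC[C:3]#[CH:6]` has two reacting carbons: C3 is the inner alkyne carbon and carries a chain of two methylene groups ending in a methyl ester group, while C6 is the terminal alkyne carbon and carries one hydrogen. Its partner `[N-:5]=[N+:9]=[O:2]` is an open chain of three atoms with O2 at one end, N5 at the other and N9 in the middle; N9 carries a formal positive charge, N5 a formal negative charge, and O2 no formal charge. The product is `COC(=O)CC[c:3]1[o:2][n:9][n:5][cH:6]1`. The step drawn here, read from left to right, is a 1,3-dipolar cycloaddition of nitrous oxide to an alkyne. On the product side O2-C3 and N5-C6 are new bonds, so each end of the three-atom chain becomes attached to one alkyne carbon: O2 to the carbon bearing the methylene chain, N5 to the carbon bearing the hydrogen. Nothing is drawn as broken. O2-N9, N9-N5 and C3-C6 stand in the product as bonds of a ring of five atoms, which also contains O2-C3 and N5-C6. The product as drawn is a neutral molecule with no formal charge on any atom. The energies are electronic, in the gas phase; reaction energies are differences between the separate, relaxed molecules of the two sides; the two levels differ in how the energy is computed, not in the structures: the geometries are those of B3LYP-D3(BJ)/def2-SVP. For this step the calculation gives a reaction energy of -47.1 kcal/mol at B3LYP-D3(BJ)/def2-SVP and of -41.2 kcal/mol at B3LYP-D3(BJ)/def2-TZVP, a shift of +5.9 kcal/mol. Over 119 counted steps of this class, the median shift is +5.8 kcal/mol and eight of ten fall between +5.3 kcal/mol and +6.3 kcal/mol; this step is among those counted and lies inside that span. For a further step of this class, add 5.8 kcal/mol to the value at B3LYP-D3(BJ)/def2-SVP, and the result estimates that step's reaction energy at B3LYP-D3(BJ)/def2-TZVP; 0.5 kcal/mol is the margin, that span's farthest reach from its median; what the margin covers is the shift's spread among the counted steps, not the error of either level. Applied to this step, the rule turns -47.1 kcal/mol into -41.3 kcal/mol (plus 5.8 kcal/mol); at B3LYP-D3(BJ)/def2-TZVP the calculation gives -41.2 kcal/mol, 0.1 kcal/mol away, inside the margin; the rule aside, 5.9 kcal/mol separates the value at B3LYP-D3(BJ)/def2-SVP from the value at B3LYP-D3(BJ)/def2-TZVP.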